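Look at `C=C[C:6](=O)[CH2:8][C:7](=[O:5])[N:4](C)C` with me, and begin where the forecaster began. The forecaster pictured the nitrogen N4 shifting from one carbonyl carbon to the other within a ring of four atoms. What do the drawn structures say? In the reactant N4 is bonded to C7, and the methylene carbon C8 sits between C7 and C6. On the product side stand `[O:5]=[C:7]=[CH2:8]` and `C=C[C:6](=O)[N:4](C)C`. Set the two sides next to each other and you can read the changes off: N4-C6 forms, C8-C6 breaks, and N4-C7 breaks. The reacting atoms N4, C7, C8 and C6 make up that ring of four.

How did the reasoning go on? The forecaster judged the two-carbon product to be a costly cumulene. It reasoned that giving up a carbon-carbon single bond would cost more than the new amide returns. The products should therefore lie above the reactant, and the forecaster inferred that the transition state would be late. For the height of the barrier, the forecaster argued that the amide stabilisation given up at C7 and the tight four-atom ring would both push it up. On the lengths, the forecaster expected the breaking carbon-carbon bond to be clearly stretched. It thought the breaking nitrogen-carbon bond would be elongated only a little, because the nitrogen was pictured as bridging both carbonyl carbons at once.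

Now the saddle point itself. What distances does the calculation give? It shows 1.69 Å for N4-C6 and 2.14 Å for C8-C6 and 1.57 Å for N4-C7 at the transition state. To judge how far the bonds have changed you need a scale, and here it is: charges are IAO charges and bond orders are Wiberg bond orders in the IAO basis, at B3LYP-D3(BJ)/def2-SVP on the data set's geometries. On that scale the calculation gives N4-C6 with a bond order of 0.64 at the transition state. For the two breaking bonds, the bond order of C8-C6 at the transition state, 0.38, is smaller than that of N4-C7, 0.76. As shares of each bond's change: N4-C6 stands at 51% of its change in bond order at the transition state, and C8-C6 stands at 60% of its change in bond order. For the third bond, N4-C7 stands at 38% of its change in bond order. Over all three, on average the three forming and breaking bonds stand at 50% of their change in bond order. Where does the charge sit? The calculation puts -0.49 e on C8 and -0.08 e on N4.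

Next you want energies, and these need a convention: barriers are counted from the reactant as the data set optimised it on its own; unless something else is named they are given in electronic energy, in the gas phase, at B3LYP-D3/TZVP. The energies are the RGD1 data set's own, at B3LYP-D3/TZVP; the set assigned the saddle point to this reaction with a trained classifier and reports no path followed from it at a DFT level; bond orders and charges are ours, at B3LYP-D3(BJ)/def2-SVP on the data set's geometries. How high is the climb? The calculation gives a barrier in electronic energy at B3LYP-D3/TZVP in the gas phase (above the reactant as the data set optimised it on its own) that comes to 56.0 kcal/mol. For the balance between the two sides it gives a 26.3 kcal/mol reaction energy in electronic energy at B3LYP-D3/TZVP in the gas phase (between the molecules of the two sides, each as the data set optimised it on its own). For the way back it gives a 29.7 kcal/mol reverse barrier in electronic energy at B3LYP-D3/TZVP in the gas phase (above the separate products, each as the data set optimised it on its own).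

That leaves the verdicts, item by item. On the barrier: the blind forecast of 43.0 kcal/mol for the barrier in electronic energy at B3LYP-D3/TZVP in the gas phase (above the reactant as the data set optimised it on its own) was 13.0 kcal/mol too low. On the look of the saddle point: the blind forecast that the transition state would be late does not hold: the transition state is central. On the carbon-carbon distance: the blind forecast of 2.05 Å for C8-C6 at the transition state was 0.09 Å too short, which counts as a hit. On the nitrogen-carbon distance: the forecast of 1.75 Å for N4-C7 was 0.18 Å too long.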